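Two bonds have to be made and two broken in `CCC[N@H+:9](C)[BH3-:7].C[CH:3]=[O:2]>>CCC[N:9](C)[BH2:7].C[CH2:3][OH:2]`: H9-O2 and H7-C3 form, H9-N9 and B7-H7 break.

On the left, N9 carries H9, a methyl group, a propyl group and the boron atom B7. N9 is drawn with a positive formal charge and B7 with a negative one, and B7 carries H7 and two further hydrogens. In the second molecule, C3 is joined to a methyl group and doubly bonded to O2. On the right, the former H9 stands on O2 and the former H7 on C3, C3-O2 drops to a single bond, and N9 and B7 have lost their formal charges.

Both moving hydrogens start on neighbouring atoms, H9 on N9 and H7 on B7, and N9 and B7 are bonded to each other. Their new places are neighbours too, O2 and C3, the two atoms of the carbonyl group. The propyl group and both methyl groups stand outside the bonds that change. Each of H9 and H7 has one bond to give up and one to make, so four bonds are the ones to follow.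

The step drawn here, read from left to right, is a transfer of two hydrogens from an amine borane to a carbonyl group.

Two conventions apply to all that comes next. The setting, unless another is named: electronic energy, B3LYP-D3(BJ)/def2-SVP, the gas phase, with a barrier measured from the complex of the two partners. By bond order is meant the Wiberg bond order in the IAO basis, by charge the IAO charge.

Which lengths and bond orders do H9-O2, H7-C3, H9-N9 and B7-H7 show on the reactant side? In the calculation, at 4% of the stretch of the path in which the bonds change, the electronic energy at B3LYP-D3(BJ)/def2-SVP in the gas phase is 6.8 kcal/mol above the complex of the two partners, with H9-O2 at 1.65 Å (bond order 0.10), H7-C3 at 2.00 Å (0.07), H9-N9 at 1.03 Å (0.78), B7-H7 at 1.23 Å (0.89).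

How high is the barrier that separates the two ends of the path? The calculation gives a 13.1 kcal/mol barrier at B3LYP-D3(BJ)/def2-SVP in the gas phase, in electronic energy, above the complex of the two partners. Beside it stands a 17.4 kcal/mol barrier at ωB97M-V/def2-TZVP//B3LYP-D3(BJ)/def2-SVP in the gas phase, in electronic energy, above the complex of the two partners.

Where on the path does the transition state lie? The transition state comes at 43% of the stretch of the path in which the bonds change. Judged by how far the bond changes have come, the transition state is early. The path runs in one stage.

What do the bonds to H9 and H7 look like on the product side of the transition state? Here, at 97% of the stretch of the path in which the bonds change, the electronic energy at B3LYP-D3(BJ)/def2-SVP in the gas phase is 7.8 kcal/mol below the complex of the two partners, with H9-O2 at 0.97 Å (bond order 0.80), H7-C3 at 1.11 Å (0.89), H9-N9 at 1.87 Å (0.07), B7-H7 at 2.00 Å (0.06).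

At 97% of that stretch the path is not yet at its end: the energy there lies 6.0 kcal/mol above the minimum at the product end of the path. The step has a -13.8 kcal/mol reaction energy at B3LYP-D3(BJ)/def2-SVP in the gas phase, in electronic energy, between the minima at the two ends of the path.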